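`C[CH:7]=[N+:5]=[N-:9].CC(C)[C:4]1=[CH:6]CCC1`

Reading the drawing: C7 is the carbon end of the diazo unit and carries a methyl group and one hydrogen. N5 is the central nitrogen with the formal plus charge, and N9 is the terminal nitrogen with the formal minus charge. In the other partner, C4 is a ring carbon bearing the isopropyl group, and C6 is its double-bond neighbour with one hydrogen. The step as drawn: `C[CH:7]=[N+:5]=[N-:9].CC(C)[C:4]1=[CH:6]CCC1>>CC(C)[C@@:4]12CCC[C@@H:6]1[N:9]=[N:5][C@@H:7]2C`. Two bonds form, C7-C4 and N9-C6. C7-N5 and C4-C6 each drop to a single bond, and C4 ends up bound to four carbons.

The step drawn here, read from left to right, is a 1,3-dipolar cycloaddition of a diazo compound to an alkene.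

The forecaster reasoned that a diazo compound would suit an electron-poor alkene best. The forecaster judged this ordinary alkene a mediocre match. The forecaster reasoned that the methyl on C7 and the isopropyl on C4 would have to come close at the saddle point. It concluded that both effects would push the barrier up. For the reaction energy, the forecaster reasoned that trading a pi bond and the formal double bond of the dipole for two sigma bonds should release a lot of energy. It thought that the new ring and the quaternary centre at C4 would pay some of that back. It also thought that the lost alkene substitution would cost something. It concluded that the step would be clearly downhill.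

To fix the convention: unless the sentence names something else, read every energy as electronic energy at ωB97M-V/def2-TZVP on geometries from B3LYP-D3(BJ)/def2-SVP in the gas phase and every barrier as measured from the separated molecules. For this saddle point the calculation has a barrier of 16.9 kcal/mol in electronic energy above the separated molecules at ωB97M-V/def2-TZVP//B3LYP-D3(BJ)/def2-SVP in the gas phase. The blind forecast of 22.0 kcal/mol for the barrier in electronic energy above the separated molecules at ωB97M-V/def2-TZVP//B3LYP-D3(BJ)/def2-SVP in the gas phase turned out 5.1 kcal/mol too high.

The other starting point is the minimum at the reactant end of the path, where the partners sit as a complex. From there the climb comes out as a barrier of 20.2 kcal/mol in electronic energy above the complex of the two partners at ωB97M-V/def2-TZVP//B3LYP-D3(BJ)/def2-SVP in the gas phase. The gap between the two zeros can also be read on the level that made the geometries. There, counted from the complex of the two partners the barrier in electronic energy at B3LYP-D3(BJ)/def2-SVP in the gas phase is 4.8 kcal/mol higher than counted from the separated molecules. One caution: in a basis of this size each partner borrows the other's basis functions once the two are close, which lowers the complex and the transition state by a few kcal/mol against the separated molecules (basis-set superposition).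

Now the other levels, with every geometry left alone. Side by side, with the saddle point and the minima on both sides kept as optimised at B3LYP-D3(BJ)/def2-SVP, the barrier in electronic energy above the separated molecules in the gas phase comes to 13.1 kcal/mol at B3LYP-D3(BJ)/def2-SVP, 22.4 kcal/mol at B3LYP/6-31G(d), 15.3 kcal/mol at PBE0-D3(BJ)/def2-TZVP, 16.0 kcal/mol at ωB97X-D/6-311+G(d,p) and 16.9 kcal/mol at ωB97M-V/def2-TZVP. Read as shifts, in electronic energy in the gas phase, the change from B3LYP-D3(BJ)/def2-SVP to B3LYP/6-31G(d)//B3LYP-D3(BJ)/def2-SVP raises the barrier, counted from the separated molecules, by 9.3 kcal/mol. Likewise, in electronic energy in the gas phase, the change from B3LYP-D3(BJ)/def2-SVP to PBE0-D3(BJ)/def2-TZVP//B3LYP-D3(BJ)/def2-SVP raises the barrier, counted from the separated molecules, by 2.2 kcal/mol. And in electronic energy in the gas phase, the change from B3LYP-D3(BJ)/def2-SVP to ωB97X-D/6-311+G(d,p)//B3LYP-D3(BJ)/def2-SVP raises the barrier, counted from the separated molecules, by 2.9 kcal/mol.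

Last, where the step leads. The step shows a -41.1 kcal/mol reaction energy in electronic energy between the separate, relaxed molecules of the two sides at ωB97M-V/def2-TZVP//B3LYP-D3(BJ)/def2-SVP in the gas phase. The blind forecast of -31.0 kcal/mol for the reaction energy in electronic energy between the separate, relaxed molecules of the two sides at ωB97M-V/def2-TZVP//B3LYP-D3(BJ)/def2-SVP in the gas phase turned out 10.1 kcal/mol too high. The path has a -37.7 kcal/mol reaction energy in electronic energy between the minima at the two ends of the path at ωB97M-V/def2-TZVP//B3LYP-D3(BJ)/def2-SVP in the gas phase. The path also carries a -29.5 kcal/mol reaction energy in electronic energy between the minima at the two ends of the path at B3LYP-D3(BJ)/def2-SVP in the gas phase.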